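`CS(=O)(=O)[N:6]=[N+:8]=[N-:9].CC(=O)[C:4](C)=[CH2:5]`

As drawn, the acetyl member puts a methyl group and an acetyl group on C4 of the alkene `[CH2:5]=[C:4](C)C(C)=O`, and C5 is a plain methylene end. The azide `CS(=O)(=O)[N:6]=[N+:8]=[N-:9]` has its sulfonyl group on N6, and N9 is its bare far end. In the methyl member the alkene is `[CH2:5]=[C:4](C)C`, with a second methyl group on C4 where the acetyl group stood. The reaction as drawn is `CS(=O)(=O)[N:6]=[N+:8]=[N-:9].CC(=O)[C:4](C)=[CH2:5]>>CC(=O)[C@:4]1(C)[N:6](S(C)(=O)=O)[N:8]=[N:9][CH2:5]1`: N6-C4 forms and N9-C5 forms. The product ring holds five atoms. The group that changes sits directly on C4, an atom that gains a bond.

From these structures the forecaster reasoned that the azide would be the electron-poor partner and the alkene the nucleophile. It expected C5 to attack N9 and positive character to gather on C4 until N6 closed onto it. Two methyl groups on C4 should raise the alkene's filled orbital and should steady that positive charge. The acetyl group was thought to work against this. The forecaster argued that it would pull electron density out of the double bond and would sit badly on a carbon that had to tolerate cationic character. The forecaster concluded that the methyl member would have the lower barrier. It guessed a figure for the gap as well.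

Unless something else is named, barriers are counted from the separated molecules and given in electronic energy, in the gas phase, at ωB97M-V/def2-TZVP//B3LYP-D3(BJ)/def2-SVP. The blind forecast that the methyl member would have the lower barrier does not hold: the barrier in electronic energy above the separated molecules at ωB97M-V/def2-TZVP//B3LYP-D3(BJ)/def2-SVP in the gas phase for the methyl member, 17.8 kcal/mol, is higher than that for the acetyl member, 16.7 kcal/mol. On the size of the gap, the blind forecast of 4.0 kcal/mol for the gap by which the methyl member would lie below the other, both barriers taken in electronic energy above the separated molecules at ωB97M-V/def2-TZVP//B3LYP-D3(BJ)/def2-SVP in the gas phase, came out 5.1 kcal/mol too large. The barrier in electronic energy above the separated molecules at ωB97M-V/def2-TZVP//B3LYP-D3(BJ)/def2-SVP in the gas phase of the acetyl member lies 1.1 kcal/mol below that of the methyl member.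

Now the transition states, one new bond at a time. The changed group stands on C4. The bond to ask about is N6-C4. N6-C4 at the transition state of the methyl member, 2.29 Å, is longer than that bond at the transition state of the acetyl member, 2.22 Å. At the methylene end, N9-C5 at the transition state of the methyl member, 2.12 Å, is longer than that bond at the transition state of the acetyl member, 2.03 Å. Set side by side inside each structure, N6-C4 at the transition state of the methyl member, 2.29 Å, is longer than N9-C5, 2.12 Å, and N9-C5 at the transition state of the acetyl member, 2.03 Å, is shorter than N6-C4, 2.22 Å.

For what follows, bond orders are Wiberg bond orders in the IAO basis and charges are IAO charges, at B3LYP-D3(BJ)/def2-SVP. The transition state is early in both members. On C4, the atom carrying the varied group, the charge on C4 at the transition state of the acetyl member, 0.02 e, is more negative than that at the transition state of the methyl member, 0.11 e. On the methylene carbon, the charge on C5 at the transition state of the acetyl member, -0.25 e, is more positive than that at the transition state of the methyl member, -0.30 e. At the two ends of the azide, the charge on N6 at the transition state of the methyl member, -0.51 e, is more negative than that at the transition state of the acetyl member, -0.47 e, and the charge on N9 at the transition state of the methyl member, -0.11 e, and that at the transition state of the acetyl member, -0.11 e, are about the same.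

With the ring closed in `CC(=O)[C@@]1(C)CN=NN1S(C)(=O)=O` and `CC1(C)CN=NN1S(C)(=O)=O`, the reaction energy in electronic energy between the separate, relaxed molecules of the two sides at ωB97M-V/def2-TZVP//B3LYP-D3(BJ)/def2-SVP in the gas phase for the methyl member, -31.0 kcal/mol, is lower than that for the acetyl member, -28.6 kcal/mol.

Does the N6-C4 distance at the transition state go along with the barrier in this pair?

In this pair the lower barrier in electronic energy above the separated molecules at ωB97M-V/def2-TZVP//B3LYP-D3(BJ)/def2-SVP in the gas phase goes with the shorter N6-C4 distance at the transition state.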